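The step in front of me is `c1coc(/[CH:5]=[CH:3]/[CH:8]=[CH2:1])c1.C=CC(=O)[CH:6]=[CH2:7]>>C=CC(=O)[C@@H:6]1[CH2:1][CH:8]=[CH:3][C@@H:5](c2ccco2)[CH2:7]1`, and the bonds I have to make are C1-C6 and C5-C7. No bond has to break outright. I go through the rest of the drawing atom by atom. C1-C8 drops to a single bond. C3-C5 drops to a single bond. C8-C3 rises to a double bond. C6-C7 drops to a single bond. Now I count the closed loop in the product: C1, C8, C3, C5, C7, C6, a ring of six atoms. The ring with the oxygen in it stays attached to C5. The carbonyl group stays attached to C6, and its other double bond stays as drawn.

The step drawn here, read from left to right, is a Diels-Alder reaction.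

I have the mechanics of the step, and I move on to the energy. The saddle point I work with is exo, with the carbonyl group s-cis to the reacting C6-C7 double bond, and its reacting atoms form a ring of six atoms. That saddle point and the minima on both sides were optimised at B3LYP-D3(BJ)/def2-SVP in the gas phase. Every other level here is a single point on those geometries. Two questions stay open for me. How high is the barrier at the geometry's own level? How far does the number differ at the other levels?

I fix my convention now: unless the sentence names something else, read every energy as electronic energy at B3LYP-D3(BJ)/def2-SVP in the gas phase and every barrier as measured from the separated molecules. I begin at the geometry's own level, where the calculation yields a barrier of 10.9 kcal/mol above the separated molecules, in electronic energy at B3LYP-D3(BJ)/def2-SVP in the gas phase. Next I swap the basis set in a single point, and I note a barrier of 10.3 kcal/mol above the separated molecules, in electronic energy at B3LYP-D3(BJ)/6-31G(d)//B3LYP-D3(BJ)/def2-SVP in the gas phase. The last single point swaps functional and basis set, and there I note a barrier of 17.3 kcal/mol above the separated molecules, in electronic energy at ωB97X-D/def2-TZVP//B3LYP-D3(BJ)/def2-SVP in the gas phase.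

Now the whole step, from one side of the arrow to the other. I take the same order of levels. The geometry's own level comes with a reaction energy that comes to -39.4 kcal/mol between the separate, relaxed molecules of the two sides, in electronic energy at B3LYP-D3(BJ)/def2-SVP in the gas phase. The swapped basis set comes with a reaction energy that comes to -39.9 kcal/mol between the separate, relaxed molecules of the two sides, in electronic energy at B3LYP-D3(BJ)/6-31G(d)//B3LYP-D3(BJ)/def2-SVP in the gas phase. The last single point comes with a reaction energy that comes to -43.3 kcal/mol between the separate, relaxed molecules of the two sides, in electronic energy at ωB97X-D/def2-TZVP//B3LYP-D3(BJ)/def2-SVP in the gas phase.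

I go back to the barrier and set each single point against the geometry's own level, one at a time. In electronic energy in the gas phase, the change from B3LYP-D3(BJ)/def2-SVP to B3LYP-D3(BJ)/6-31G(d)//B3LYP-D3(BJ)/def2-SVP moves the barrier, counted from the separated molecules, by 0.6 kcal/mol: the two values count as about the same. I take the remaining level in the same way. In electronic energy in the gas phase, the change from B3LYP-D3(BJ)/def2-SVP to ωB97X-D/def2-TZVP//B3LYP-D3(BJ)/def2-SVP raises the barrier, counted from the separated molecules, by 6.4 kcal/mol.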